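How far does the barrier of this azide step move between the two kinds of calculation, and what do I allow for on a next step of its class?

Good question, and we begin with the groups at the reacting atoms, as drawn in `FC(F)(F)c1ccc([N:2]=[N+:7]=[N-:3])cc1.C=CC[CH:4]=[CH2:5]>>C=CC[C@H:4]1[N:3]=[N:7][N:2](c2ccc(C(F)(F)F)cc2)[CH2:5]1`.

The step drawn here, read from left to right, is a 1,3-dipolar cycloaddition of an azide to an alkene.

One partner is an aryl azide. Its benzene ring carries the azide chain on one carbon and a trifluoromethyl group on the carbon para to it. N2 is the azide nitrogen bonded directly to that ring. N7 is the middle nitrogen, with the formal positive charge, and N3 is the terminal nitrogen, with the formal negative charge and no substituent.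

The other partner is a chain of five carbons with a double bond at each end. One of these double bonds reacts, the one between C5 and C4. C5 is a terminal methylene carbon, bearing two hydrogens. C4 bears one hydrogen and an allyl group, which holds the second double bond.

Two bonds form in this step. N2-C5 forms, joining the aryl-bearing nitrogen to the methylene carbon. N3-C4 forms, joining the terminal nitrogen to the substituted carbon. N2-N7 drops to a single bond, and C5-C4 drops to a single bond. The N3-N7 bond is drawn double on both sides of the arrow.

New in the product is a five-membered ring of N2, N7, N3, C4 and C5, with no formal charge on any nitrogen. C4 is now a stereocentre that bears the allyl group, and N2 bears the aryl group.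

Electronic energies in the gas phase, barriers from the separated molecules; both levels on geometries from B3LYP-D3(BJ)/def2-SVP.

At B3LYP/def2-SVP this step's barrier is 19.3 kcal/mol, at B3LYP-D3(BJ)/def2-SVP 11.7 kcal/mol: a move by -7.6 kcal/mol.

The class's own record, 443 steps computed alike: a median move of -7.8 kcal/mol, eight of ten from -9.4 kcal/mol to -6.3 kcal/mol: this step lies inside that span.

For a next step of this class computed alike: add the class's median to the barrier at B3LYP/def2-SVP and allow for 1.6 kcal/mol: so near the sum came to the barrier at B3LYP-D3(BJ)/def2-SVP in eight of ten or more of these steps.

This step's own sum, 11.5 kcal/mol, misses its barrier at B3LYP-D3(BJ)/def2-SVP by 0.2 kcal/mol: within the allowance.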